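Take the step as drawn and read off what sits on the reacting atoms: `Cc1co[cH:4][n:7]1>>Cc1c[o+][c-:4][nH:7]1`. What changes in this step is this: a hydrogen-nitrogen bond forms and a carbon-hydrogen bond breaks; the class of this step holds steps that start from one molecule, taken from two public data sets and computed anew, that share one pattern of such changes with it. Membership goes by the changing bonds and by which of them share an atom, not by what else the molecule bears; the largest member has 9 non-hydrogen atoms.

What is the reactant? It is `Cc1co[cH:4][n:7]1`, an oxazole: one five-membered ring of three carbons, one oxygen and one nitrogen, with a methyl group on one of the carbons. Which atoms react? C4 and N7, two ring atoms joined directly to each other. What does C4 carry? It bears H4, and its two ring neighbours are N7 and the ring oxygen. And N7? It bears no hydrogen in the reactant, and its ring neighbours are C4 and the carbon that carries the methyl group. Which bonds change? You can count two, and they share H4: C4-H4 breaks and N7-H4 forms. The two partners of H4, one on each side of the arrow, are neighbours in the ring. What is new in the product, `Cc1c[o+][c-:4][nH:7]1`? N7 bears the former H4, C4 bears no hydrogen and a formal negative charge, and the ring oxygen bears a formal positive charge.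

In this class one molecule passes through the saddle point; its barriers here are measured from the minimum at the reactant end of the path, at B3LYP-D3(BJ)/def2-SVP, gas phase, on that level's own geometries and harmonic frequencies. The energy that vibrations keep at absolute zero, the zero-point energy, differs between starting point and saddle point: that difference is added to the electronic barrier. This step has an electronic barrier of 75.6 kcal/mol; with zero-point energy it stands at 71.6 kcal/mol: a correction of -4.0 kcal/mol. 197 steps of the class are counted: their median correction is -3.7 kcal/mol, and four of five run from -4.3 kcal/mol to -3.2 kcal/mol; this step's correction lies inside that range. With only the electronic barrier of a further step in hand: take off 3.7 kcal/mol, keep 0.6 kcal/mol as margin; at least four of five counted steps lay inside. Applied here the rule yields 71.9 kcal/mol, the calculation 71.6 kcal/mol; that leaves 0.3 kcal/mol, which is inside the margin.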